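The methylthio member: `CC(=O)/[CH:4]=[N+:5](/C)[O-:3].CS[C:2]#[CH:9]>>CS[C:2]1=[CH:9][C@@H:4](C(C)=O)[N:5](C)[O:3]1`. The methoxy member: `CC(=O)/[CH:4]=[N+:5](/C)[O-:3].CO[C:2]#[CH:9]>>CO[C:2]1=[CH:9][C@@H:4](C(C)=O)[N:5](C)[O:3]1`.

The pair shown is made of two reactions of a single class: each time, from left to right as drawn, a 1,3-dipolar cycloaddition of a nitrone to an alkyne.

One swap separates the two structures: the methylthio member has a methylthio group on C2, and the methoxy member has a methoxy group there. That group sits directly on C2 on both sides of each reaction, and C2 is itself an atom whose bonds change. The rest of this note covers both members at once. Left-hand side: two separate molecules. One is the nitrone, with C4 double-bonded to N5, N5 bonded to O3, a formal plus charge on N5 and a formal minus charge on O3; C4 carries an acetyl group and N5 a methyl group. The other is a terminal alkyne, with C2 triple-bonded to C9. Right-hand side: one molecule, built on a five-membered ring that runs O3, C2, C9, C4, N5 and back to O3. Two bonds form that the left-hand side lacks: C4-C9 and O3-C2. C4-N5 drops to a single bond, C9-C2 drops to a double bond, and the formal charges on N5 and O3 are gone.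

Reaction energies are ranked with their signs, the more negative being the lower, and not ranked at 1.0 kcal/mol or less apart; either member's reaction energy is a difference between the separate, relaxed molecules of the two sides: right-hand side less left-hand side; what is compared throughout is the electronic reaction energy in the gas phase; structures are not part of the comparison: reactants and products are those optimised at B3LYP-D3(BJ)/def2-SVP for both levels.

At B3LYP/def2-SVP the methylthio member shows a reaction energy of -40.6 kcal/mol, the methoxy member one of -50.7 kcal/mol: the methoxy member is lower in reaction energy by 10.1 kcal/mol.

Taken at B3LYP-D3(BJ)/def2-SVP, the reaction energy is -47.8 kcal/mol in the methylthio member's case and -57.2 kcal/mol in the methoxy member's: a difference of 9.4 kcal/mol, and the methoxy member lies lower.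

Run the methoxy member's reaction forwards and the methylthio member's backwards, on paper: the energy of that exchange is the methoxy member's reaction energy less the methylthio member's.

From B3LYP/def2-SVP to B3LYP-D3(BJ)/def2-SVP, -7.2 kcal/mol is the shift of the methylthio member's reaction energy and -6.5 kcal/mol that of the methoxy member's; the difference between the two changes by 0.7 kcal/mol, from -10.1 kcal/mol to -9.4 kcal/mol.

In this class, where 482 pairs of 461 reactions are counted, one reaction energy shifts by 6.6 kcal/mol and a pair's difference by 0.6 kcal/mol (median sizes); in eight pairs out of ten the difference changes by 1.2 kcal/mol at most; a lower member can be named at B3LYP/def2-SVP in 345 pairs: at B3LYP-D3(BJ)/def2-SVP the same member is lower in 291, the other in 1, and the call is too close in 53; this pair is one of the pairs counted for the class.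

On a further pair from this class, carry the difference at B3LYP/def2-SVP over unchanged; eight times out of ten the difference at B3LYP-D3(BJ)/def2-SVP lies within 1.2 kcal/mol of that; the lower member stays the lower in 291 of 345 pairs that can be ranked; one reaction energy alone shifts by 6.6 kcal/mol in the median, at least double the 0.6 kcal/mol of a difference; whether either level is right in itself, these counts do not say.

In this pair the difference changes by 0.7 kcal/mol, within the rule's 1.2 kcal/mol; and the methoxy member keeps the lower reaction energy from B3LYP/def2-SVP to B3LYP-D3(BJ)/def2-SVP.

How often such an estimate holds was counted on some computed cases of the class; for further cases it may hold less often.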